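A forecaster saw the two structures and the bonds that change, along with the level of theory and the medium, and saw no energy, length or charge from the calculation. The reaction as drawn is `C[C:9]1=[N+:8]([O-:5])CCC1.c1cc([C:2]#[CH:6])ccn1>>C[C@:9]12CCC[N:8]1[O:5][CH:6]=[C:2]2c1ccncc1`. As drawn, from left to right, this step is a 1,3-dipolar cycloaddition of a nitrone to an alkyne. Partner A is `C[C:9]1=[N+:8]([O-:5])CCC1`, which bears O5, N8 and C9, and partner B is `[CH:6]#[C:2]c1ccncc1`, which bears C2 and C6.

In partner A, C9 carries a methyl group and is double-bonded to N8, which bears O5. C9 and N8 belong to a ring of five atoms, and N8 and O5 carry formal charges of opposite sign. In partner B, C2 carries the pyridine ring and is triple-bonded to C6, the terminal carbon. Two bonds form, C9-C2 and O5-C6, and a new ring of five atoms closes through C9, N8, O5, C6 and C2. C9-N8 drops to a single bond, and C2-C6 drops to a double bond.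

The forecaster reasoned that the pyridine ring would withdraw electron density from the triple bond. It reasoned that partner B would then be the electron-poor partner and that partner A would be the electron-rich one. To the forecaster, O5 would be the more nucleophilic end of partner A and C6 the more electrophilic end of partner B. The forecaster expected these two atoms to pair, with O5-C6 the shorter forming bond at the saddle point. The forecaster reasoned that C9-C2 would stay long because C9 would become quaternary and C2 would carry the aryl ring. The forecaster thought the ring of partner A would hold it ready for reaction and the pyridine ring would narrow the orbital gap, and it reasoned that the forming quaternary centre would push the cost back up. The forecaster expected a transition state midway along the path.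

Unless something else is named, barriers are counted from the complex of the two partners and given in electronic energy, in the gas phase, at B3LYP-D3(BJ)/def2-TZVP//B3LYP-D3(BJ)/def2-SVP. The calculation gives a barrier of 17.6 kcal/mol at B3LYP-D3(BJ)/def2-TZVP//B3LYP-D3(BJ)/def2-SVP in the gas phase, in electronic energy, above the complex of the two partners. The blind forecast of 16.0 kcal/mol for the barrier in electronic energy above the complex of the two partners at B3LYP-D3(BJ)/def2-TZVP//B3LYP-D3(BJ)/def2-SVP in the gas phase proved 1.6 kcal/mol too low, which counts as a hit. For the whole step there is a -31.9 kcal/mol reaction energy at B3LYP-D3(BJ)/def2-TZVP//B3LYP-D3(BJ)/def2-SVP in the gas phase, in electronic energy, between the minima at the two ends of the path.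

The saddle point carries a single imaginary frequency of 426i cm-1, and the path runs in one stage. In the optimised structure the carbon-carbon contact shows C9-C2 measuring 2.42 Å at the transition state. The forecast of 2.40 Å for C9-C2 proved 0.02 Å too short, which counts as a hit. On the carbon-oxygen side the structure has O5-C6 measuring 1.83 Å. The forecast of 2.10 Å for O5-C6 proved 0.27 Å too long. The closed ring has C9-C2 measuring 1.53 Å at the product end of the path and O5-C6 measuring 1.35 Å.

Electronic structure comes next. The charges are IAO charges and the bond orders are of Wiberg's kind, in the IAO basis, at B3LYP-D3(BJ)/def2-SVP. Among the frontier orbitals, the calculation places the HOMO of partner A at -5.5 eV at B3LYP-D3(BJ)/def2-SVP and the LUMO of partner B at -1.7 eV at B3LYP-D3(BJ)/def2-SVP. The gap from the HOMO of partner A to the LUMO of partner B at B3LYP-D3(BJ)/def2-SVP, 3.8 eV, is smaller than the gap from the HOMO of partner B to the LUMO of partner A at B3LYP-D3(BJ)/def2-SVP, 6.9 eV. Between the two molecules, partner A has given up 0.18 e of charge at the transition state, and partner B has taken up 0.18 e of charge at the transition state.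

The five reacting atoms remain to be read bond by bond. The two forming bonds show a bond order of 0.23 for C9-C2 at the transition state and a bond order of 0.48 for O5-C6. The bonds already present among these atoms show a bond order of 1.38 for C9-N8, a bond order of 2.34 for C2-C6 and a bond order of 1.15 for N8-O5. Measured as progress, C9-C2 stands at 23% of its change in bond order, and O5-C6 stands at 42% of its change in bond order. Over the pair, the two forming bonds have made 33% of their change in bond order on average. The blind forecast that the transition state would be central does not hold: this is an early transition state.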